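Which bonds have to be made and which broken is read from the labels of `FC(F)(F)c1ccc(-[c:7]2[n:3][n:8][cH:4][n:11][n:10]2)cc1.C[C:1]#[CH:9]>>C[C:1]1=[CH:9][C@@H:4]2[N:8]=[N:3][C@@:7]1(c1ccc(C(F)(F)F)cc1)[N:10]=[N:11]2`. As drawn, from left to right, this step is a Diels-Alder reaction of an azine with an alkyne. The azine `FC(F)(F)c1ccc(-[c:7]2[n:3][n:8][cH:4][n:11][n:10]2)cc1` is a tetrazine: a six-membered ring of four nitrogen atoms and two carbon atoms, C7 and C4, which stand opposite each other across the ring. C7 bears a phenyl ring with a trifluoromethyl group at the position opposite its link to C7, and C4 bears a hydrogen atom. The alkyne `[CH:9]#[C:1]C` is propyne, in which C1 and C9 are the two ends of the triple bond; C1 bears a methyl group and C9 a hydrogen atom. The new bonds are C7-C1, which joins the two carbons with substituents, and C4-C9, which joins the two carbons with hydrogen; both are carbon-carbon single bonds. They unite the two molecules in the single product `C[C:1]1=[CH:9][C@H:4]2[N:11]=[N:10][C@:7]1(c1ccc(C(F)(F)F)cc1)[N:3]=[N:8]2`, a bicycle with C7 and C4 as bridgeheads and three bridges of two atoms each. No connection between two atoms of either reactant is lost outright; the other changes are changes of bond order. In the former six-membered ring, C7-N3, C7-N10, N8-C4 and N11-C4 each drops to a single bond, while N3-N8 and N10-N11 each rises to a double bond. C1-C9, the triple bond of the alkyne, is a double bond in the product. The class is one in which two molecules become one; geometries, harmonic frequencies and energies are all computed at B3LYP-D3(BJ)/def2-SVP in the gas phase; for both reaction energies the reactant side's energy is taken off the product side's: a difference between the separate, relaxed molecules of the two sides. In electronic energy the reaction energy is -35.9 kcal/mol, with zero-point energy -32.6 kcal/mol: this step's correction comes to +3.3 kcal/mol. Every vibration keeps some energy even at absolute zero, its zero-point energy, and the correction is the change of that energy; one molecule made from two has more vibrations than the two had together. Class aside, over 30,156 computed steps in which two molecules become one, none larger than 28 non-hydrogen atoms, the corrections centre on a median of +4.5 kcal/mol, with four in five between +3.4 kcal/mol and +5.6 kcal/mol; so the rule by the count of molecules reads, for a step of no known class: its electronic reaction energy plus 4.5 kcal/mol, with 1.1 kcal/mol as the margin. That margin comes from the classes counted, most of them cycloadditions, and holds less often outside them. +3.5 kcal/mol is the median correction of 182 counted steps of this one class; four in five of them lie from +3.0 kcal/mol to +3.9 kcal/mol; the step told here stands inside that range. To estimate the reaction energy with zero-point energy of a further step of this class, add 3.5 kcal/mol to its electronic reaction energy and allow a margin of 0.5 kcal/mol, that range's farthest reach from its median, which covers at least four in five of the counted steps; the two margins come from how far the corrections scatter; the error of the level itself is in neither. Worked on this step, the rule by the count of molecules gives -31.4 kcal/mol; the calculation has -32.6 kcal/mol; the two lie 1.2 kcal/mol apart, outside the count's margin of 1.1 kcal/mol. Worked with the class's median, -35.9 kcal/mol plus 3.5 kcal/mol comes to -32.4 kcal/mol, which lies 0.2 kcal/mol from the computed -32.6 kcal/mol, inside the class's margin of 0.5 kcal/mol; on this step the class's rule is the closer of the two.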